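`[CH:2]#[N+:9][O-:1].C[C:7](c1ccc(OC(F)(F)F)cc1)=[S:4]`

Ring to keep an eye on, five atoms in all, C2, N9, O1, C7 and S4, in this reaction: `[CH:2]#[N+:9][O-:1].C[C:7](c1ccc(OC(F)(F)F)cc1)=[S:4]>>C[C@@:7]1(c2ccc(OC(F)(F)F)cc2)[O:1][N:9]=[CH:2][S:4]1`. One molecule is a nitrile oxide stripped to its bare frame: C2 carries one hydrogen and a triple bond to N9, N9 carries the positive formal charge, and O1, the terminal atom, carries the negative one. The other is a thioketone: C7 is double-bonded to S4 and carries a methyl group and a benzene ring directly, and that ring has a trifluoromethoxy group para to C7. Two bonds form: C2-S4 forms between the hydrogen-bearing carbon and sulfur, and O1-C7 forms between the terminal oxygen and the thiocarbonyl carbon. C2-N9 drops to a double bond, S4-C7 drops to a single bond, and the two formal charges on N9 and O1 are gone. New in the product is a neutral five-membered ring: C7, now saturated and a stereocentre as drawn, bears both O1 and S4, and C2 bears S4 beside its hydrogen. We have computed 34 reactions of this reaction's class ourselves and counted them into a card (a summary in numbers, counted over reactions of one class); as drawn, each of them is a 1,3-dipolar cycloaddition of a nitrile oxide to a thiocarbonyl group; all of them pair a nitrile oxide with a thioaldehyde whose thioformyl group stands on a saturated carbon or an aromatic ring, or a thioketone; in all they have 11 to 21 non-hydrogen atoms. The level is ωB97M-V/def2-TZVP//B3LYP-D3(BJ)/def2-SVP in the gas phase, the energies are electronic, and a barrier counts from the separated molecules. The barriers on the card centre on a median of 3.5 kcal/mol and, for eight of ten, stay between 1.7 kcal/mol and 5.5 kcal/mol. The card checks itself: one member is left out and estimated by the median of the rest, and so each in turn; the mean miss is 1.2 kcal/mol, and 79% of the members are met within two kcal/mol. The other members' median gives this reaction 3.5 kcal/mol. Computed for this reaction itself, the barrier is 6.6 kcal/mol. This reaction's barrier falls over the upper end of the span of eight of ten of the card's barriers. By 3.1 kcal/mol the estimate is too low: a miss larger than the card's mean error, 1.2 kcal/mol. At the saddle point, for C2-S4 eight of ten of the card's reactions have 2.35 Å to 2.49 Å, the card estimates 2.43 Å, and the calculation gives 2.38 Å; for O1-C7 eight of ten of the card's reactions have 2.34 Å to 2.57 Å, the card estimates 2.49 Å, and the calculation gives 2.47 Å.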